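I look at what sits on the reacting atoms in `COC(=O)[C:5]#[N+:3][N-:1]C.C1CC[C:8](=[O:7])C1>>COC(=O)[C:5]1=[N:3][N:1](C)[C:8]2(CCCC2)[O:7]1`. C5 carries the ester group. N1 carries a methyl group and the formal negative charge. N3 stands between them with the formal positive charge. C8 is the carbonyl carbon, held in a five-membered ring, and O7 is its oxygen.

As drawn, from left to right, this step is a 1,3-dipolar cycloaddition of a nitrile imine to a carbonyl group.

I commit to the bonds. C5-O7 forms. N1-C8 forms. These two new bonds close a ring of five atoms in the product: C5, N3, N1, C8 and O7. O7-C8 drops to a single bond. C5-N3 is drawn triple on the left and double on the right. The formal charges on N1 and N3 are gone in the product. C8 now belongs to two rings.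

Now to the calculation. At the saddle point, the reacting atoms form a ring of five atoms. The saddle point and the minima on both sides were optimised at B3LYP-D3(BJ)/def2-SVP in the gas phase. Every other level here is a single point on those geometries. So I have my questions. How high is the barrier at the geometry's own level? What does each other level give for this saddle point? What happens to the reaction energy? How far does each barrier lie from the one at the geometry's own level?

What follows is electronic energy at B3LYP-D3(BJ)/def2-SVP in the gas phase, with each barrier counted from the separated molecules, wherever nothing else is named. I start from a barrier of 5.2 kcal/mol in electronic energy above the separated molecules at B3LYP-D3(BJ)/def2-SVP in the gas phase. I switch the dispersion term off and get a barrier of 12.3 kcal/mol in electronic energy above the separated molecules at B3LYP/def2-SVP//B3LYP-D3(BJ)/def2-SVP in the gas phase. I keep the basis set, change the method and get a barrier of 5.1 kcal/mol in electronic energy above the separated molecules at PBE0-D3(BJ)/def2-SVP//B3LYP-D3(BJ)/def2-SVP in the gas phase. A third method on a new basis set yields a barrier of 10.4 kcal/mol in electronic energy above the separated molecules at ωB97X-D/6-311+G(d,p)//B3LYP-D3(BJ)/def2-SVP in the gas phase. That method on one more basis set yields a barrier of 12.3 kcal/mol in electronic energy above the separated molecules at ωB97X-D/def2-TZVP//B3LYP-D3(BJ)/def2-SVP in the gas phase.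

Now the two ends of the step, level by level. I begin with a reaction energy that comes to -47.6 kcal/mol in electronic energy between the separate, relaxed molecules of the two sides at B3LYP-D3(BJ)/def2-SVP in the gas phase. Next is a reaction energy that comes to -40.0 kcal/mol in electronic energy between the separate, relaxed molecules of the two sides at B3LYP/def2-SVP//B3LYP-D3(BJ)/def2-SVP in the gas phase. Then comes a reaction energy that comes to -55.5 kcal/mol in electronic energy between the separate, relaxed molecules of the two sides at PBE0-D3(BJ)/def2-SVP//B3LYP-D3(BJ)/def2-SVP in the gas phase. After it stands a reaction energy that comes to -49.6 kcal/mol in electronic energy between the separate, relaxed molecules of the two sides at ωB97X-D/6-311+G(d,p)//B3LYP-D3(BJ)/def2-SVP in the gas phase. I close this round with a reaction energy that comes to -48.0 kcal/mol in electronic energy between the separate, relaxed molecules of the two sides at ωB97X-D/def2-TZVP//B3LYP-D3(BJ)/def2-SVP in the gas phase.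

Back to the barrier, and to the distance of each level from the geometry's own. I begin with the dispersion term: at B3LYP-D3(BJ)/def2-SVP, in electronic energy, the D3(BJ) dispersion term lowers the barrier, counted from the separated molecules, by 7.1 kcal/mol. Then the second method: from B3LYP-D3(BJ)/def2-SVP to PBE0-D3(BJ)/def2-SVP//B3LYP-D3(BJ)/def2-SVP the barrier, counted from the separated molecules, moves by 0.1 kcal/mol: the two values count as about the same; both barriers are in electronic energy in the gas phase. Now the third method on its first basis set: from B3LYP-D3(BJ)/def2-SVP to ωB97X-D/6-311+G(d,p)//B3LYP-D3(BJ)/def2-SVP the barrier, counted from the separated molecules, rises by 5.2 kcal/mol; both barriers are in electronic energy in the gas phase. And for the remaining level, from B3LYP-D3(BJ)/def2-SVP to ωB97X-D/def2-TZVP//B3LYP-D3(BJ)/def2-SVP the barrier, counted from the separated molecules, rises by 7.1 kcal/mol; both barriers are in electronic energy in the gas phase.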